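`C[C:5]([CH:8]=[CH2:2])=[CH2:9].O=C1C=C(Br)C(=O)[CH:3]=[CH:4]1`

Exam question: what does exchanging the methyl group on C5 of the diene for a fluoro group do to its ring-forming reaction with the bromine-bearing partner?

Both reactions keep the same partner, `O=C1C=CC(=O)C(Br)=C1`, and the same four diene carbons, C2, C8, C5 and C9. The dienes are `C=CC(=C)C` for the methyl member and `C=CC(=C)F` for the fluoro member, and the fluoro reaction is drawn as `F[C:5]([CH:8]=[CH2:2])=[CH2:9].O=C1C=C(Br)C(=O)[CH:3]=[CH:4]1>>O=C1C=C(Br)C(=O)[C@@H:3]2[CH2:9][C:5](F)=[CH:8][CH2:2][C@H:4]12`. In each reaction, C2-C4 and C9-C3 are the two bonds that form, closing a six-membered ring. C8-C5 rises to a double bond, while C2-C8, C5-C9 and C4-C3 each drop to a single bond.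

The varied group stands on C5, an atom of the diene chain. C5 forms neither new bond, but it is bonded directly to C9, which does. What happens to the barrier, and what happens to each new bond?

Barriers are counted from the separated molecules; unless something else is named they are given in electronic energy, in the gas phase, at ωB97M-V/def2-TZVP//B3LYP-D3(BJ)/def2-SVP. For this pair, going from the methyl member to the fluoro member raises the barrier in electronic energy above the separated molecules at ωB97M-V/def2-TZVP//B3LYP-D3(BJ)/def2-SVP in the gas phase by 1.4 kcal/mol, from 15.7 kcal/mol to 17.1 kcal/mol.

Now the transition states. In both members the reacting atoms form a ring of six atoms, and the shape is exo. The bond orders are of Wiberg's kind, in the IAO basis, at B3LYP-D3(BJ)/def2-SVP.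

C9 carries the bond next to the group. The bond to ask about now is C9-C3, and then C2-C4 at the other end of the diene. How long are these two bonds in each member? In the optimised structures, C2-C4 at the transition state of the methyl member, 2.26 Å, and C9-C3, 2.25 Å, are about the same. For the other member, C2-C4 at the transition state of the fluoro member, 2.26 Å, and C9-C3, 2.24 Å, are about the same.

Which of the two bonds has come further in each member? The calculation finds that C9-C3 and C2-C4 are about equally far along at the transition state of the methyl member. Likewise, at the transition state of the fluoro member, C9-C3 and C2-C4 are about equally far along. Set side by side, the two members are about the same in the C2-C4 distance, the C9-C3 distance, the share of its change in bond order that C2-C4 has made and the share of its change in bond order that C9-C3 has made, all at the transition state. On the position along the path, the transition state is early in both members.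

Where does the step end? Once the new ring is closed, the reaction energy in electronic energy between the separate, relaxed molecules of the two sides at ωB97M-V/def2-TZVP//B3LYP-D3(BJ)/def2-SVP in the gas phase for the fluoro member, -44.9 kcal/mol, is higher than that for the methyl member, -46.0 kcal/mol.

With the method used for the geometries, the barrier in electronic energy above the separated molecules at B3LYP-D3(BJ)/def2-SVP in the gas phase for the methyl member, 9.0 kcal/mol, is lower than that for the fluoro member, 10.7 kcal/mol.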